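Read the drawing before anything else: which groups sit on the reacting atoms, and which only beside them? The formyl member runs as `O=C[C:7]([CH:9]=[CH2:1])=[CH2:8].c1cc(C[CH:6]=[O:3])ccn1>>O=C[C:7]1=[CH:9][CH2:1][C@H:6](Cc2ccncc2)[O:3][CH2:8]1`. The bromo member has the diene `[CH2:1]=[CH:9][C:7](=[CH2:8])Br` in its place, and the aldehyde partner `[O:3]=[CH:6]Cc1ccncc1` stays the same. Two bonds form, C1-C6 and C8-O3. C6-O3 drops to a single bond, as do C7-C8 and C1-C9, and C9-C7 rises to a double bond. The group that varies stands on C7. So it sits on an atom that takes on no new partner, directly beside C8, which takes up O3, and two bonds away from C1, which takes up C6. The ring of reacting atoms at the transition state counts six in both members, and the path is exo in both.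

What should such a group do to the barrier? The forecaster reasoned that bromine on C7 would donate some lone-pair density into the diene. It also thought that bromine would ease the partial charge developing on C7 and C8. The forecaster expected the formyl group to pull density out of the diene and leave it less nucleophilic. The forecaster concluded that the bromo member would have the lower barrier and that the gap would be a clear one.

The level is ωB97M-V/def2-TZVP//B3LYP-D3(BJ)/def2-SVP in the gas phase, the energies are given in electronic energy and a barrier is counted from the separated molecules, unless something else is named. As to the direction, the blind forecast that the bromo member would have the lower barrier does not hold: the barrier in electronic energy above the separated molecules at ωB97M-V/def2-TZVP//B3LYP-D3(BJ)/def2-SVP in the gas phase for the formyl member, 20.6 kcal/mol, is lower than that for the bromo member, 25.4 kcal/mol. Written as one difference, the barrier in electronic energy above the separated molecules at ωB97M-V/def2-TZVP//B3LYP-D3(BJ)/def2-SVP in the gas phase of the formyl member lies 4.8 kcal/mol below that of the bromo member. The size of the gap is the next point: the blind forecast of 3.0 kcal/mol for the gap by which the bromo member would lie below the other, both barriers taken in electronic energy above the separated molecules at ωB97M-V/def2-TZVP//B3LYP-D3(BJ)/def2-SVP in the gas phase, came out 7.8 kcal/mol too large.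

What do the two transition states look like, then? The group stands on C7, beside C8. The bond to ask about next is C8-O3. How long is it at the saddle point? C8-O3 at the transition state of the bromo member, 2.02 Å, is longer than that bond at the transition state of the formyl member, 1.97 Å. The other new bond lies at the opposite end of the diene, and it needs checking as well. What of C1-C6? C1-C6 at the transition state of the bromo member, 2.06 Å, is shorter than that bond at the transition state of the formyl member, 2.11 Å.

A second measure is needed beside the lengths: by bond order is meant the Wiberg bond order in the IAO basis, at B3LYP-D3(BJ)/def2-SVP. How far has each bond come in its change? The two members are about the same in the share of its change in bond order that C1-C6 has made and the share of its change in bond order that C8-O3 has made, all at the transition state. And within the formyl member, how do the two new bonds stand against each other? C1-C6 and C8-O3 are about equally far along at the transition state of the formyl member. Where on the path does the saddle point lie? The transition state is central in both members.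

Where does the step end, once the ring is closed? The reaction energy in electronic energy between the separate, relaxed molecules of the two sides at ωB97M-V/def2-TZVP//B3LYP-D3(BJ)/def2-SVP in the gas phase for the formyl member, -33.0 kcal/mol, is lower than that for the bromo member, -30.0 kcal/mol. A last check: what do the barriers look like at the level used for the geometries? The barrier in electronic energy above the separated molecules at B3LYP-D3(BJ)/def2-SVP in the gas phase for the bromo member, 19.4 kcal/mol, is higher than that for the formyl member, 15.0 kcal/mol.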